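The bonds to be made and broken stand between the named atoms of `C[BH-:9](C)[N+:2](C)=[C:8]1CCC1>>C[B:9](C)[N:2](C)[CH:8]1CCC1`. As drawn, from left to right, this step is a hydride shift from boron to carbon in the Lewis adduct of a borane and an imine. The step starts from the Lewis adduct of the borane and the imine, and the B-N bond stays; the saddle point and the path are computed here for that adduct alone, in the gas phase. H9-C8 forms and B9-H9 breaks: H9 passes from B9 to C8. C8-N2 drops to a single bond. In the reactant, B9 is bonded to two methyl groups, H9 and N2, and bears the formal negative charge. N2 bears the formal positive charge and carries a methyl group beside its bonds to B9 and C8. C8 is a member of a four-membered ring whose other three atoms are methylene carbons, and in the reactant it carries no hydrogen. The product bears no formal charge: B9 has three bonds, N2 has three single bonds, and C8, with the former H9 on it, has four single bonds, two of them within the ring. All barriers rest on electronic energies from B3LYP-D3(BJ)/def2-SVP; each barrier stands above the reactant at its lowest located minimum; a solvent model enters by single points alone, on the geometries optimised in the gas phase. The barrier of this step is 28.4 kcal/mol in the gas phase, 31.2 kcal/mol in a conductor-like polarizable continuum model of acetonitrile: the change of medium shifts the barrier by +2.8 kcal/mol. Among the steps counted for the class, 108 in all, the median shift of the barrier is +2.7 kcal/mol; eight of ten lie between +1.9 kcal/mol and +3.3 kcal/mol; this step, itself counted, lies within that span. Turning to a further step of this class, add 2.7 kcal/mol to the value in the gas phase, and the result estimates that step's barrier in the conductor-like model of acetonitrile, plus or minus 0.8 kcal/mol, the farthest that the span runs from its median; the margin is on the shift alone, not on how true the continuum model is. Taking this step as the case, 28.4 kcal/mol plus 2.7 kcal/mol is 31.1 kcal/mol; the calculation in the conductor-like model of acetonitrile gives 31.2 kcal/mol, a distance of 0.1 kcal/mol, inside the margin; the barrier in the gas phase, left as it is, lies 2.8 kcal/mol from the value computed in the conductor-like model of acetonitrile.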